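The bonds to be made can be read straight off `COC(=O)[c:8]1c(=O)o[cH:5][cH:9][cH:1]1.C=CC[CH:7]=[CH2:4]>>C=CC[C@@H:7]1[C@@:8]2(C(=O)OC)C(=O)O[C@H:5]([CH:9]=[CH:1]2)[CH2:4]1`: C8-C7 and C5-C4 form, and no bond breaks outright. Everything else is a change of bond order. C7-C4, the double bond of the reacting alkene, drops to a single bond. In the lactone ring, C8-C1 and C9-C5 each drop to a single bond, and C1-C9 rises to a double bond.

Take the ring partner, `COC(=O)[c:8]1[cH:1][cH:9][cH:5]oc1=O`, on its own. The ring oxygen is bonded to C5 and to the carbonyl carbon, and that carbonyl carbon is bonded to C8. C8 also carries the methyl ester group, and it has no hydrogen, while C5 has one. As drawn, the double bonds at C8-C1 and C9-C5 make up a diene whose two ends are C8 and C5.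

The other partner, `C=CC[CH:7]=[CH2:4]`, has two alkene units joined through a single methylene group. One of them reacts, and its carbons are C7 and C4. C4 is the methylene end, and C7 carries the allyl group. The alkene of that allyl group is carried unchanged into the product.

Now join the ends. C8 takes C7, so the carbon with the ester group ends up bonded to the carbon with the allyl group, and C5 takes C4. The product, `C=CC[C@H:7]1[CH2:4][C@H:5]2[CH:9]=[CH:1][C@:8]1(C(=O)OC)C(=O)O2`, is a bridged bicycle with C8 and C5 as bridgeheads. Three bridges run between them: the lactone bridge of carbonyl carbon and oxygen, the alkene bridge of C1 and C9, and the saturated bridge of C7 and C4. C8 now has four carbon neighbours: C7, C1, the lactone carbonyl carbon and the ester carbon.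

Each number in a solvent rests on single points at the gas-phase geometries, in electronic energy at B3LYP-D3(BJ)/def2-SVP, and is set against the gas phase; the barrier is counted from the complex of the two partners; up to 0.5 kcal/mol counts as about the same. The calculation gives this step a barrier of 21.6 kcal/mol in the gas phase. In acetonitrile the conductor-like model lowers the barrier by 1.9 kcal/mol and SMD lowers it by 2.4 kcal/mol. In toluene the conductor-like model lowers the barrier by 1.0 kcal/mol and SMD lowers it by 1.4 kcal/mol. In the conductor-like model the barrier comes out 0.9 kcal/mol lower in acetonitrile than in toluene. Charges are IAO charges. The labelled atoms are, as drawn, the ring carbons C8, C1, C9 and C5 and the alkene carbons C7 and C4; at them C8-C7 and C5-C4 form, C7-C4, C8-C1 and C9-C5 each drop to a single bond, and C1-C9 rises to a double bond. The labelled atoms bear about as much charge, whatever its sign, at the transition state as at the reactant end of the path. Take 100 steps computed alike whose labelled atoms bear about as much charge, signs aside, at the transition state: acetonitrile in the conductor-like model lowers the barrier in 47 of them, leaves it about the same in 35 and raises it in 18; this step is among the 47 with the lower barrier; in SMD acetonitrile lowers this step's barrier.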